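Which bonds have to be made and broken, between which labelled atoms, in `N#Cc1cccc([C:5]#[N+:2][O-:8])c1.CO[C:6]#[CH:3]>>CO[c:6]1[o:8][n:2][c:5](-c2cccc(C#N)c2)[cH:3]1`?

The step drawn here, read from left to right, is a 1,3-dipolar cycloaddition of a nitrile oxide to an alkyne.

Two bonds form, C5-C3 and O8-C6, and no connection between two atoms is cut on the way to the product. What changes in the drawing beyond these new bonds is the multiplicity of two others. C5-N2 is a triple bond on the left, and C3-C6 is a triple bond on the left; in a Kekulé drawing of the product, each stands as a double bond of the new ring.

The first reactant is a benzene ring with two substituents in a meta relation: a cyano group and a nitrile oxide group. In the nitrile oxide group, the ring is attached to C5, C5 to N2, and N2 to O8. N2 carries a formal positive charge and O8 a formal negative charge. The second reactant is methoxyacetylene, in which C6 bears the methoxy oxygen and C3 bears one hydrogen.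

The product is an isoxazole, a neutral ring of five atoms that runs O8, N2, C5, C3, C6 and back to O8. The cyanophenyl group stands on C5, the hydrogen on C3 and the methoxy group on C6. The oxygen of the dipole is attached to the methoxy-bearing carbon, and the aryl-bearing carbon is attached to the carbon with the hydrogen.

The energies are electronic, in the gas phase; one set of geometries, optimised at B3LYP-D3(BJ)/def2-SVP, serves both levels; by reaction energy is meant the difference between the separate, relaxed molecules of the two sides.

This step's reaction energy is -92.1 kcal/mol at B3LYP-D3(BJ)/def2-SVP and -86.3 kcal/mol at B3LYP-D3(BJ)/def2-TZVP; the shift is +5.8 kcal/mol.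

Among the 231 steps counted for this class, the same change of level shifts the reaction energy by +6.5 kcal/mol in the median, by +5.4 kcal/mol to +7.7 kcal/mol in eight of ten; among those counted, this step lies inside that span.

Given a further step of the class, the class's rule gives its reaction energy at B3LYP-D3(BJ)/def2-TZVP as the one at B3LYP-D3(BJ)/def2-SVP plus 6.5 kcal/mol, usually to within 1.2 kcal/mol (how far the span above reaches from its median); such a margin covers the move from one level to the other and says nothing of the error left at the second.

Applied to this step, the rule turns -92.1 kcal/mol into -85.6 kcal/mol (plus 6.5 kcal/mol), against -86.3 kcal/mol at B3LYP-D3(BJ)/def2-TZVP, 0.7 kcal/mol away, inside the margin.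

How often such an estimate holds was counted on some computed cases of the class; for further cases it may hold less often.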